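Which bonds have to be made and broken here? Read them off the reaction as drawn: `CC(C)[C:5]1=[CH:2][C@@H:9](C)[O:6][C:7](=O)[CH2:8]1>>CC(C)[C:5](/[CH:2]=[CH:9]\C)=[CH2:8].O=[C:7]=[O:6]`. C8-C7 breaks, and C9-O6 breaks. C8-C5 rises to a double bond, C2-C9 rises to a double bond and O6-C7 rises to a double bond, while C5-C2 drops to a single bond.

Now look at what carries those bonds. You start from a six-membered ring of C5, C2, C9, O6, C7 and C8, with an isopropyl group on C5, a methyl group on C9 and a carbonyl oxygen on C7. Open that ring at the two breaking bonds and you are left with two molecules: the diene `C=C(/C=C\C)C(C)C` and, from C7 and its two oxygens, `O=C=O`. The step drawn here, read from left to right, is a retro-hetero-Diels-Alder loss of carbon dioxide from a 3,6-dihydro-2-pyranone to a diene.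

The saddle point and the minima on both sides were optimised at B3LYP-D3(BJ)/def2-SVP. Every other level you meet today is a single point on those optimised structures. So two questions are open. How high is the barrier at each level, and what is the reaction energy at each?

Before any energy, you need the convention. Barriers are counted from the reactant at its lowest located minimum; unless something else is named they are given in electronic energy, in the gas phase, at B3LYP-D3(BJ)/def2-SVP.

What does the saddle point cost on that footing? The calculation has a barrier in electronic energy above the reactant at its lowest located minimum at B3LYP-D3(BJ)/def2-SVP in the gas phase that comes to 40.9 kcal/mol. For the step as a whole, you get a 7.7 kcal/mol reaction energy in electronic energy between the separate, relaxed molecules of the two sides at B3LYP-D3(BJ)/def2-SVP in the gas phase.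

Keep the name of the method in view for the next single point. What do you find there? The single point delivers a barrier in electronic energy above the reactant at its lowest located minimum at B3LYP/6-31G(d)//B3LYP-D3(BJ)/def2-SVP in the gas phase that comes to 41.8 kcal/mol. Across the whole step it gives a 4.2 kcal/mol reaction energy in electronic energy between the separate, relaxed molecules of the two sides at B3LYP/6-31G(d)//B3LYP-D3(BJ)/def2-SVP in the gas phase. Set against B3LYP-D3(BJ)/def2-SVP, B3LYP/6-31G(d)//B3LYP-D3(BJ)/def2-SVP moves the barrier, counted from the reactant at its lowest located minimum, by 0.8 kcal/mol, which counts as about the same, both in electronic energy in the gas phase.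

Now change the method's name and turn to PBE0-D3(BJ)/def2-TZVP. How high is the saddle point now? Here you are looking at a barrier in electronic energy above the reactant at its lowest located minimum at PBE0-D3(BJ)/def2-TZVP//B3LYP-D3(BJ)/def2-SVP in the gas phase that comes to 44.3 kcal/mol. The two sides of the reaction are separated by a 9.7 kcal/mol reaction energy in electronic energy between the separate, relaxed molecules of the two sides at PBE0-D3(BJ)/def2-TZVP//B3LYP-D3(BJ)/def2-SVP in the gas phase. Set against B3LYP-D3(BJ)/def2-SVP, PBE0-D3(BJ)/def2-TZVP//B3LYP-D3(BJ)/def2-SVP raises the barrier, counted from the reactant at its lowest located minimum, by 3.3 kcal/mol, both in electronic energy in the gas phase.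

Two levels remain. What does ωB97X-D/def2-TZVP give? The computed values are a barrier in electronic energy above the reactant at its lowest located minimum at ωB97X-D/def2-TZVP//B3LYP-D3(BJ)/def2-SVP in the gas phase that comes to 45.9 kcal/mol for the saddle point. For the two sides, you have a 5.0 kcal/mol reaction energy in electronic energy between the separate, relaxed molecules of the two sides at ωB97X-D/def2-TZVP//B3LYP-D3(BJ)/def2-SVP in the gas phase. Set against B3LYP-D3(BJ)/def2-SVP, ωB97X-D/def2-TZVP//B3LYP-D3(BJ)/def2-SVP raises the barrier, counted from the reactant at its lowest located minimum, by 5.0 kcal/mol, both in electronic energy in the gas phase.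

And ωB97M-V/def2-TZVP, the last of them? This single point returns a barrier in electronic energy above the reactant at its lowest located minimum at ωB97M-V/def2-TZVP//B3LYP-D3(BJ)/def2-SVP in the gas phase that comes to 47.2 kcal/mol. Between the two sides stands a 7.1 kcal/mol reaction energy in electronic energy between the separate, relaxed molecules of the two sides at ωB97M-V/def2-TZVP//B3LYP-D3(BJ)/def2-SVP in the gas phase. Set against B3LYP-D3(BJ)/def2-SVP, ωB97M-V/def2-TZVP//B3LYP-D3(BJ)/def2-SVP raises the barrier, counted from the reactant at its lowest located minimum, by 6.3 kcal/mol, both in electronic energy in the gas phase.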